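How far along its path does the saddle point of this step lie, and where does that stand among steps of its kind?

Let us begin at the reactant end of the path, where every bond is still as the left side of this reaction draws it: `COC[CH2:6][OH:5].CC(C)[CH:8]=[O:4]>>COC[CH:6]=[O:5].CC(C)[CH2:8][OH:4]`. The step drawn here, read from left to right, is an uncatalysed transfer of two hydrogens from an alcohol to a carbonyl group.

Take the left side one molecule at a time. The alcohol is `COC[CH2:6][OH:5]`. The carbon that bears its hydroxyl group, C6, carries the oxygen O5, with H5 on that oxygen. C6 also carries the hydrogen H6, a second hydrogen that stays in place, and a methylene group. That methylene group bears a methoxy group, so an ether oxygen stands on the carbon next to C6.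

The carbonyl partner is the aldehyde `CC(C)[CH:8]=[O:4]`. Its carbonyl carbon, C8, is double-bonded to O4, carries one hydrogen and is joined to an isopropyl group, so a branching carbon with two methyl groups stands right next to C8.

Now the step itself. Two hydrogens pass from the alcohol to the aldehyde. H6 goes from carbon to carbon: the H6-C6 bond breaks and the H6-C8 bond forms. H5 goes from oxygen to oxygen: the O5-H5 bond breaks and the H5-O4 bond forms. So two bonds form and two break, and each of the four has a hydrogen at one end. In the same step, C6-O5 rises to a double bond and C8-O4 drops to a single bond.

The right side reads accordingly. The alcohol has become the aldehyde `COC[CH:6]=[O:5]`, in which C6 is the carbonyl carbon and keeps its one remaining hydrogen and its methylene group with the methoxy group. The aldehyde has become the alcohol `CC(C)[CH2:8][OH:4]`, in which C8 bears two hydrogens, the isopropyl group and O4, with H5 on that oxygen. Each partner ends as the other kind of molecule. The four bonds to watch along the path are H6-C8, H5-O4, H6-C6 and O5-H5.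

At B3LYP-D3(BJ)/def2-SVP in the gas phase: electronic energies, counted from the complex of the two partners; a bond's progress is the share made of its change in Wiberg bond order between the path's two ends. The barrier comes to 28.3 kcal/mol, the reaction energy to +1.8 kcal/mol. The saddle point in numbers: H6-C8 1.34 Å (bond order 0.46), H5-O4 1.18 Å (bond order 0.45), H6-C6 1.33 Å (bond order 0.46) and O5-H5 1.21 Å (bond order 0.42). On the mean the four forming and breaking bonds have come 51% of their way at the saddle point; the 40 steps of its class computed alike show a median of 51%, eight of ten between 47% and 54%: this step lies inside that span. Halved at the median of their reaction energies, +5.8 kcal/mol, these steps show a median of 50% at the saddle points of the less uphill half and of 53% in the other half: in this class the bonds have come less far at the saddle points of the less uphill steps; this step is of the less uphill half. Beside two other classes computed alike, from the most downhill on, each with its median reaction energy and the median of how far the bonds have come at its saddle points: a 1,3-dipolar cycloaddition of an azimine to an alkyne, 298 steps: -50.3 kcal/mol, 30%; a Diels-Alder reaction of an azine with an alkene, 219 steps: -6.8 kcal/mol, 42%; this step's class, 40 steps: +5.8 kcal/mol, 51%. In this step's class the bonds have come within 4 points of the class's median in eight of ten or more of the steps: so much to allow for on a next step of the class; less far the less uphill that next step is. At the more reliable ωB97M-V/def2-TZVP the median reaction energy for the Diels-Alder reaction of an azine with an alkene would be about -13 kcal/mol in place of -6.8 kcal/mol.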